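How far does the barrier of this step differ from one level of theory to another?

Let us take it patiently and begin with the drawing: `COC(=O)[C:8](C(C)=O)=[N+:9]=[N-:2].C[C:7]#[C:3]CC#N>>COC(=O)[C@@:8]1(C(C)=O)[N:9]=[N:2][C:3](CC#N)=[C:7]1C`. On the left, C8 bears the methyl ester group and the acetyl group, and it is doubly bonded to N9, which carries the positive formal charge; N9 is bonded in turn to N2, which carries the negative one. In the other molecule, C7 carries a methyl group and C3 a methylene bearing the cyano group, and C7 and C3 are joined by a triple bond. Two bonds form: C8-C7 and N2-C3. C8-N9 drops to a single bond. C7-C3, drawn triple on the left, is drawn double on the right. In the product, C8, C7, C3, N2 and N9 make up a ring of five atoms.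

The step drawn here, read from left to right, is a 1,3-dipolar cycloaddition of a diazo compound to an alkyne.

The saddle point and the minima on both sides were optimised at B3LYP-D3(BJ)/def2-SVP, and every other level is a single point on those geometries. How high is the barrier at the geometry's own level, and what does each single point give?

We need a convention before any energy. Here the level is B3LYP-D3(BJ)/def2-SVP in the gas phase, energies are told in electronic energy and a barrier is measured from the separated molecules, save where something else is named. With that in place, the calculation finds a barrier that comes to 19.9 kcal/mol in electronic energy above the separated molecules at B3LYP-D3(BJ)/def2-SVP in the gas phase. The first single point yields a barrier that comes to 28.7 kcal/mol in electronic energy above the separated molecules at B3LYP/6-31G(d)//B3LYP-D3(BJ)/def2-SVP in the gas phase. The second brings a barrier that comes to 23.7 kcal/mol in electronic energy above the separated molecules at M06-2X/6-31G(d)//B3LYP-D3(BJ)/def2-SVP in the gas phase. The third brings a barrier that comes to 26.1 kcal/mol in electronic energy above the separated molecules at M06-2X/6-311+G(d,p)//B3LYP-D3(BJ)/def2-SVP in the gas phase. The fourth brings a barrier that comes to 26.8 kcal/mol in electronic energy above the separated molecules at ωB97X-D/6-311+G(d,p)//B3LYP-D3(BJ)/def2-SVP in the gas phase.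

Now look at the two ends of the path. What separates the reactants from the product? The optimised structures have a reaction energy that comes to -41.1 kcal/mol in electronic energy between the separate, relaxed molecules of the two sides at B3LYP-D3(BJ)/def2-SVP in the gas phase. The first single point gives a reaction energy that comes to -33.6 kcal/mol in electronic energy between the separate, relaxed molecules of the two sides at B3LYP/6-31G(d)//B3LYP-D3(BJ)/def2-SVP in the gas phase. The second gives a reaction energy that comes to -43.8 kcal/mol in electronic energy between the separate, relaxed molecules of the two sides at M06-2X/6-31G(d)//B3LYP-D3(BJ)/def2-SVP in the gas phase. The third gives a reaction energy that comes to -38.9 kcal/mol in electronic energy between the separate, relaxed molecules of the two sides at M06-2X/6-311+G(d,p)//B3LYP-D3(BJ)/def2-SVP in the gas phase. The fourth gives a reaction energy that comes to -42.1 kcal/mol in electronic energy between the separate, relaxed molecules of the two sides at ωB97X-D/6-311+G(d,p)//B3LYP-D3(BJ)/def2-SVP in the gas phase.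

That leaves your question itself: how far does each single point stand from the geometry's own level? We keep the same order. For the first, from B3LYP-D3(BJ)/def2-SVP to B3LYP/6-31G(d)//B3LYP-D3(BJ)/def2-SVP the barrier, counted from the separated molecules, rises by 8.8 kcal/mol; both barriers are in electronic energy in the gas phase. For the second, from B3LYP-D3(BJ)/def2-SVP to M06-2X/6-31G(d)//B3LYP-D3(BJ)/def2-SVP the barrier, counted from the separated molecules, rises by 3.8 kcal/mol; both barriers are in electronic energy in the gas phase. For the third, from B3LYP-D3(BJ)/def2-SVP to M06-2X/6-311+G(d,p)//B3LYP-D3(BJ)/def2-SVP the barrier, counted from the separated molecules, rises by 6.2 kcal/mol; both barriers are in electronic energy in the gas phase. For the fourth, from B3LYP-D3(BJ)/def2-SVP to ωB97X-D/6-311+G(d,p)//B3LYP-D3(BJ)/def2-SVP the barrier, counted from the separated molecules, rises by 6.9 kcal/mol; both barriers are in electronic energy in the gas phase.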